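`C=CC[N+:5](=[CH2:9])[O-:7].C[Se][CH:8]=[CH2:4]>>C=CC[N:5]1[CH2:9][CH2:4][C@H:8]([Se]C)[O:7]1`

`C=CC[N+:5](=[CH2:9])[O-:7].C1CC1[CH:8]=[CH2:4]>>C=CC[N:5]1[CH2:9][CH2:4][C@@H:8](C2CC2)[O:7]1`

The two reactions shown share their class: either one, taken from left to right as drawn, is a 1,3-dipolar cycloaddition of a nitrone to an alkene.

One group is swapped between the two reactions, on C8 of the alkene partner: the methylseleno member carries a methylseleno group there, the cyclopropyl member a cyclopropyl group. Left-hand side, both members: the nitrone, with an allyl group on N5, a double bond from N5 to the methylene carbon C9, a formal plus charge on N5 and a formal minus charge on O7; beside it the alkene partner, C8 doubly bonded to its methylene end C4. Right-hand side, both members: one neutral molecule holding a five-membered ring of N5, C9, C4, C8 and O7. New on the right are two bonds, C9-C4 and O7-C8. C9-N5 drops to a single bond, C4-C8 drops to a single bond, and the two formal charges are gone. Now the swapped group: it sits directly on C8 on both sides, an atom whose bonds change. On the left C8 is an alkene carbon; on the right it is the ring carbon bonded to O7 and C4. In the methylseleno member selenium is the atom attached to C8, with the methyl group on selenium; in the cyclopropyl member one carbon of the three-membered ring is attached to C8.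

Which member has the lower, that is the more negative, reaction energy is said only for differences above 1.0 kcal/mol; neither the kind of energy nor the medium changes: each number is an electronic reaction energy in the gas phase; one definition serves both members: right-hand side less left-hand side, taken between the separate, relaxed molecules of the two sides; structures are not part of the comparison: reactants and products are those optimised at B3LYP-D3(BJ)/def2-SVP for both levels. Taken at B3LYP-D3(BJ)/def2-SVP, the reaction energy is -33.3 kcal/mol in the methylseleno member's case and -31.9 kcal/mol in the cyclopropyl member's: a difference of 1.4 kcal/mol, and the methylseleno member lies lower. At ωB97M-V/def2-TZVP the methylseleno member shows a reaction energy of -36.5 kcal/mol, the cyclopropyl member one of -35.7 kcal/mol: too close to call, the difference being 0.8 kcal/mol. Run the cyclopropyl member's reaction forwards and the methylseleno member's backwards, on paper: the energy of that exchange is the cyclopropyl member's reaction energy less the methylseleno member's. The step from B3LYP-D3(BJ)/def2-SVP to ωB97M-V/def2-TZVP changes the reaction energy of the methylseleno member by -3.2 kcal/mol and that of the cyclopropyl member by -3.8 kcal/mol; the difference was +1.4 kcal/mol and becomes +0.8 kcal/mol: a change of 0.6 kcal/mol. For this class the count runs over 278 pairs, which draw on 342 reactions: 0.8 kcal/mol is the median size of a difference's change, 3.6 kcal/mol that of a reaction energy's shift; in eight pairs out of ten the change is 1.7 kcal/mol or less; of 191 pairs with a lower member at B3LYP-D3(BJ)/def2-SVP, that member is still the lower at ωB97M-V/def2-TZVP in 161, the other one in 1, and the call is too close in 29; this pair is part of that count. For one more pair from the class, estimate the difference at ωB97M-V/def2-TZVP by the one at B3LYP-D3(BJ)/def2-SVP; eight times out of ten the two lie within 1.7 kcal/mol; the ranking is kept in 161 of 191 ranked pairs; the 0.8 kcal/mol of a difference compares with 3.6 kcal/mol for a reaction energy on its own: at least double; whether either level is right in itself, these counts do not say. Carried over unchanged, this pair's difference would be off by 0.6 kcal/mol, within the 1.7 kcal/mol allowed; the methylseleno member lies lower at B3LYP-D3(BJ)/def2-SVP, while at ωB97M-V/def2-TZVP no lower member can be named.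

How often such an estimate holds was counted on some computed cases of the class; for further cases it may hold less often.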